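First reaction: `C=[C:7]([C:3](C)=O)[NH:9]/[C:2](C)=[N:5]\[H]>>C[CH:3]=O.C[C:2]#[N:5].C=[C:7]=[NH:9]`. Second reaction: `[H]/N=[C:6]1/C[NH:13][CH2:11][N:12]1O>>O[N:12]=[CH2:11].[H]/N=[C:6]1/C[NH:13]1`. Do the barriers of the open-chain amidine that falls apart into three small molecules and of the five-membered ring that sheds an oxime lie close to each other, in electronic energy and in free energy alike?

I go through a substrate group by group, and I start with the first reaction's starting material, `C=[C:7]([C:3](C)=O)[NH:9]/[C:2](C)=[N:5]\[H]`. It is one neutral open-chain molecule with nine heavy atoms. In the middle sits C7, and it carries three things: a methylene end on a carbon-carbon double bond, an acetyl group through C3, and the nitrogen N9. C3 is a ketone carbon with its oxygen and its methyl group. N9 has one hydrogen of its own and a bond to C2. C2 is the centre of an amidine: it bears a methyl group, that single bond to N9, and a double bond to N5. N5 is an imine nitrogen, and its one other partner is the hydrogen H5. That puts a ketone carbon on one arm of the chain and an imine hydrogen on the other.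

Now across the arrow, where three molecules come out. The ketone carbon C3 is part of acetaldehyde, `C[CH:3]=O`, and there H5 takes the place of C7. The amidine carbon and its nitrogen leave as acetonitrile, `C[C:2]#[N:5]`. What remains, C7 and N9 with the methylene end, is the ketenimine `C=[C:7]=[NH:9]`, with C7 doubly bonded on both sides. Bond by bond, one bond forms and three break. C3-H5 forms. N5-H5 breaks, and H5 has swapped a nitrogen partner for a carbon one. N9-C2 breaks, and the amidine carbon parts from N9. C3-C7 breaks, and the acetyl carbon parts from the central carbon. Two other bonds stay in place and change their order: C2-N5 rises to a triple bond, and N9-C7 rises to a double bond. At the transition state the reacting atoms form a ring of six atoms, running C3, H5, N5, C2, N9, C7. Both methyl groups, the methylene end, the ketone oxygen and the hydrogen on N9 go along as passengers.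

The second reaction starts from `[H]/N=[C:6]1/C[NH:13][CH2:11][N:12]1O`, again one neutral molecule, this time a ring with seven heavy atoms. The ring has five members, three carbons and two nitrogens: C6, a methylene carbon, N13, C11 and N12, with N12 joined back to C6. C6 carries an imine outside the ring, a double bond to a nitrogen that has its own hydrogen. N13 is a ring amine with one hydrogen. C11 is a methylene carbon between the two ring nitrogens. N12 carries a hydroxyl group.

Two molecules come out of this one. One is the oxime of formaldehyde, `O[N:12]=[CH2:11]`, made of C11 and N12 with the hydroxyl group still on N12. The other is `[H]/N=[C:6]1/C[NH:13]1`, a three-membered ring of C6, the unlabelled methylene carbon and N13, with the imine still on C6. One bond forms and two break. N13-C6 forms, and the three-membered ring closes. N12-C6 breaks, and the hydroxylated nitrogen parts from the imine carbon. C11-N13 breaks, and C11 parts from the ring amine. C11-N12 rises to a double bond. N13 in effect trades C11 for C6 as a partner, and the unit of C11, N12 and the hydroxyl group walks off. At the transition state the reacting atoms form a ring of four atoms: N13, C6, N12 and C11. Every hydrogen of the starting ring stays on the atom that holds it: the imine hydrogen, the one on N13, the hydroxyl hydrogen and those on the two methylene carbons.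

Now the two side by side. Each starts as a single neutral molecule with an imine whose nitrogen has a hydrogen. Each ends as separate molecules, and each forms one new bond while it breaks two or three others. Each also ends with a carbon-nitrogen multiple bond that was not there at the start: the triple bond of acetonitrile and the double bond of the ketenimine in the first reaction, the double bond of the oxime in the second. The differences are plain too. The first substrate is a chain and the second a ring. Three fragments stand against two. The first reaction cuts a carbon-carbon bond, and the second cuts carbon-nitrogen bonds alone. The second reaction closes a new ring while it opens the old one, and the first closes none. A hydrogen changes partner in the first reaction, and in the second every hydrogen stays put. Ketone and amidine in one drawing, hydroxylated nitrogen and ring imine in the other: these are different molecules in many ways.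

Sorted by the atoms at the changing bonds, one or more of the bonds that form or break in the first reaction end at a hydrogen atom, in the second reaction none does; both start from one molecule and end as more than one; the two are paired because their electronic barriers lie within 5.0 kcal/mol, their heavy atoms within three, they share no molecule and are not of one class. All barriers here stand at ωB97M-V/def2-TZVP on geometries from B3LYP-D3(BJ)/def2-SVP in the gas phase; each barrier is counted from the minimum at the reactant end of the path. A frequency calculation at B3LYP-D3(BJ)/def2-SVP gives the zero-point and thermal terms; the temperature is 298.15 K. The barrier of the first reaction, kind by kind, in kcal/mol: 95.0 (electronic energy), 88.5 (with zero-point energy), 88.9 (enthalpy), 88.7 (free energy, harmonic, 1 atm), 88.3 (free energy, low modes after Grimme, 1 M). From electronic energy to free energy, the second reaction's barrier in kcal/mol reads 94.1 (electronic energy), 89.3 (zero-point energy added), 89.8 (enthalpy), 88.9 (free energy, harmonic, 1 atm), 88.9 (free energy, low modes after Grimme, 1 M). A move of the standard state from 1 atm to 1 M changes neither free-energy barrier: one species goes in and one saddle point comes out in each reaction. The low modes' treatment after Grimme moves the first reaction's barrier by about -0.5 and the second's by about 0.0 kcal/mol in the last step, apart from the standard state.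

In electronic energy and in free energy (low modes after Grimme, 1 M) alike the two barriers lie within 1.0 kcal/mol of each other. Step by step, the first reaction's barrier less the second's changes by -1.7 with zero-point energy, by -0.1 on the way to enthalpy, by +0.7 on the way to free energy and by -0.4 kcal/mol in the last step: together -1.5 kcal/mol, from +0.9 kcal/mol in electronic energy to -0.6 kcal/mol in free energy (low modes after Grimme, 1 M); a plus raises the first reaction's barrier against the second's. The largest of the four parts is that of zero-point energy; in 81 of every 100 pairs of this kind (a hydrogen at the changing bonds in one reaction alone; both from one molecule to more than one) drawn as this one is, computed alike, in which one step leads at all, the same step leads; zero-point energy and the step to free energy pull against each other. Zero-point energy shifts the first reaction's barrier by -6.5 and the second reaction's by -4.8 kcal/mol; 1.7 kcal/mol lies between the two steps, and the lower one is the first reaction's.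

N5-H5 sits at the amidine end of the open-chain substrate, between the imine nitrogen and its hydrogen. Above 2,500 cm-1 the first reaction has ten modes in the reactant and nine at the saddle point, the second seven and seven; in both the first count equals the number of bonds to hydrogen atoms; the first reaction has one such mode fewer at its saddle point and one bond to hydrogen that breaks, N5-H5; the second reaction has none fewer and none that breaks. Across the amidine breakup and the ring swap, the modes above 2,500 cm-1 move the first reaction's barrier by -5.3 and the second's by +0.1 kcal/mol: the first reaction's part is the lower by 5.4 kcal/mol; all other modes together move the first's by -1.2 and the second's by -4.9 kcal/mol. In this pair, where the imine hydrogen H5 moves over to the ketone carbon C3, the zero-point step is the lower where a hydrogen is among the atoms whose bonds form or break, as in 82 of 100 pairs of this kind; here every pair of the kind is counted, whichever step leads, and only the two zero-point steps are compared. Stretches of bonds to hydrogen make up the modes above 2,500 cm-1; the first reaction's saddle point has one such stretch fewer than the reactant, that of the bond to hydrogen that breaks, and that stretch's zero-point energy comes off the barrier; of the 5.4 kcal/mol that the modes above 2,500 cm-1 put between the two zero-point steps, all other modes together take back 3.7 kcal/mol.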